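`C=C(N)[C:4](O)([C:5]#N)[C-:1]=[NH2+:3]`

C4 is a saturated carbon that bears a hydroxyl group, a cyano group through its carbon C5, and a vinyl carbon with an amino group on it; its fourth neighbour, C1, has a formal negative charge and a double bond to N3, which has two hydrogens and a formal positive charge: `C=C(N)[C:4](O)([C:5]#N)[C-:1]=[NH2+:3]>>C=C(N)/[C:4](O)=[C:1](/[C:5]#N)[NH2:3]`. This step is classed by the bonds that change in it: a carbon-carbon bond forms, a carbon-carbon bond breaks, a carbon-carbon single bond becomes a double bond and a carbon-nitrogen double bond becomes a single bond; the other members are steps that start from one molecule, taken from a public data set and computed anew, that share this pattern. For the class it counts which bonds change and which of them share an atom, nothing else in the molecule; no member has more than 10 non-hydrogen atoms.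

Which atom bears the cyano group at the end of the step? C1-C5 forms and C4-C5 breaks, so C5 passes from C4 to the neighbouring C1.

What becomes of the bonds that link C4, C1 and N3? C4-C1 rises to a double bond and C1-N3 drops to a single bond.

Which atoms make up the ring at the saddle point? C1, C4 and C5 form a ring of three atoms there, and N3 lies outside it.

What is new in the product? `C=C(N)/[C:4](O)=[C:1](\[NH2:3])[C:5]#N` is a neutral open chain: across the new carbon-carbon double bond, C4 now bears the hydroxyl group and the aminovinyl group, and C1 bears the cyano group and the amino group of N3.

Electronic energies in the gas phase, barriers from the minimum at the reactant end of the path; both levels on geometries from B3LYP-D3(BJ)/def2-SVP. This step's barrier reads 27.5 kcal/mol at B3LYP-D3(BJ)/def2-SVP and 31.6 kcal/mol at ωB97M-V/def2-TZVP, a move by +4.1 kcal/mol. Of its class 137 steps are computed alike: for them that move has a median of +3.5 kcal/mol, and eight of ten lie between +1.8 kcal/mol and +5.4 kcal/mol: this step lies inside that span. The barrier at ωB97M-V/def2-TZVP of a next step computed alike is estimated by its barrier at B3LYP-D3(BJ)/def2-SVP with the class's median added, give or take 1.9 kcal/mol: the sum lay that near in eight of ten or more of the steps counted. This step's own barriers, 27.5 kcal/mol at B3LYP-D3(BJ)/def2-SVP and 31.6 kcal/mol at ωB97M-V/def2-TZVP, differ by 4.1 kcal/mol; the class's median added gives a sum of 31.0 kcal/mol, 0.6 kcal/mol away: within the allowance. This step is one of the 137 steps counted.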